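The question: which bonds change when this alpha-oxoketene meets propyne, and what barrier does the step carry?

The groups at the reacting atoms can be read off the reaction as drawn: `Brc1ccc([C:3]([CH:1]=[C:9]=[O:5])=[O:4])cc1.C[C:8]#[CH:10]>>C[c:8]1[c:9](=[O:5])[cH:1][c:3](-c2ccc(Br)cc2)[o:4][cH:10]1`.

As drawn, from left to right, this step is a [4+2] cycloaddition of an alpha-oxoketene with an alkyne to a 4H-pyran-4-one.

The alpha-oxoketene `[O:5]=[C:9]=[CH:1][C:3](=[O:4])c1ccc(Br)cc1` carries a para-bromophenyl group on C3. C3 is also a carbonyl carbon, double-bonded to O4, and a single bond joins it to C1. C1 bears one hydrogen and stands between C3 and C9. C9 is the ketene carbon: it has one double bond to C1 and another to O5, and it bears no further group. Read along the chain, O4, C3, C1 and C9 are four linked atoms, with O4 and C9 at the two ends. The bromine sits para to the ring carbon that bears C3, and none of its bonds changes.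

The alkyne `[CH:10]#[C:8]C` is propyne. Its triple bond joins C8 and C10; C8 carries the methyl group and C10 carries one hydrogen.

Two bonds form. O4-C10 is a new bond, joining the carbonyl oxygen to the hydrogen-bearing end of the alkyne. C9-C8 is a new bond, joining the ketene carbon to the methyl-bearing end. The triple bond C10-C8 drops to a double bond. O4-C3 drops to a single bond, C3-C1 rises to a double bond, and C1-C9 drops to a single bond.

The product `C[c:8]1[cH:10][o:4][c:3](-c2ccc(Br)cc2)[cH:1][c:9]1=[O:5]` has a new six-membered ring of one oxygen and five carbons. O4 is now the ring oxygen, bonded to C3 and C10, and C9 is a ring carbonyl carbon that bears O5. C8 bears the methyl group, C10 and C1 one hydrogen each, and C3 the para-bromophenyl group.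

Both barriers count from the separated molecules, at B3LYP-D3(BJ)/def2-SVP, with geometries and harmonic frequencies of that level, as ideal gases at 298.15 K and 1 atm each; in this class two molecules meet at the saddle point.

From electronic to Gibbs free energy a barrier adds three changes: zero-point energy, thermal enthalpy, and entropy times minus the temperature.

In electronic energy 16.3 kcal/mol, in free energy 29.1 kcal/mol: this reaction's correction comes to +12.8 kcal/mol.

The entropy term alone comes to +12.1 kcal/mol: at the saddle point two molecules move as one unit, and free motion has turned into vibration.

Over 239 counted reactions of the class: a median of +12.7 kcal/mol, +11.4 kcal/mol to +13.9 kcal/mol for four in five; here it lies inside that range.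

Among these reactions a correction of +12.7 kcal/mol brought the electronic barrier to the one in free energy, within a margin of 1.3 kcal/mol, in at least four cases in five.

Here: 29.0 kcal/mol by the sum, 29.1 kcal/mol by the calculation: 0.1 kcal/mol apart, inside the margin. On the same geometries the more reliable ωB97M-V/def2-TZVP gives this step an electronic barrier of 24.5 kcal/mol.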